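Exam question: what has to happen when boron shifts round the ring in `CO[B:6](OC)[C@H:5]1[CH:2]=[CH:3][CH:4]=[C:7]1c1ccncc1>>CO[B:6](OC)[C@@H:2]1[CH:5]=[C:7](c2ccncc2)[CH:4]=[CH:3]1` and in its three relatives, how high is the barrier, and which other quantity changes from member to member along with it?

B6-C2 forms and B6-C5 breaks, in the same step as drawn. B6 keeps both of its methoxy groups on either side of the arrow. C5 and C2 are direct neighbours, so boron moves by one ring position. On the left C5 is the one saturated carbon of the ring, and on the right C2 has that role.

The carbon framework is a five-membered ring with two double bonds as drawn, and the product has the same kind of ring. The double bonds change places within it. C2-C3 drops to a single bond and C4-C7 drops to a single bond, while C5-C7 rises to a double bond and C3-C4 rises to a double bond. This drawn change is the same in all four members, and the labels carry over from one to the next.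

What differs is the group on C7. C7 is bonded to C5, the carbon that gives up B6, and to C4. C2, the carbon that takes up B6, is bonded to C5 and C3. The varied group therefore stands one atom away from the carbon that gives up boron, and it stands on a carbon that takes part in the shifting double bonds.

In `COB(OC)[C@H]1C=CC=C1c1ccncc1`, the 4-pyridyl group is joined through the ring carbon opposite its nitrogen. In `COB(OC)[C@H]1C=CC=C1C1OCCO1`, the 1,3-dioxolan-2-yl group is joined through the saturated carbon between its two oxygens. In `COCC1=CC=C[C@H]1B(OC)OC`, the methoxymethyl group is joined through a methylene carbon that carries one oxygen. In `COB(OC)[C@@H]1C=CC=C1c1cccnc1`, the 3-pyridyl group is joined through a ring carbon with one further ring carbon between it and the nitrogen.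

The drawings thus sort the members into two pairs by the atom bonded to C7. The 4-pyridyl and 3-pyridyl groups offer a carbon of a pyridine ring, and they differ in the place of the nitrogen. The 1,3-dioxolan-2-yl and methoxymethyl groups offer a saturated carbon that bears oxygen, two oxygens in one case and one in the other.

How high is the barrier for each member, and do the pairs separate? The level is ωB97M-V/def2-TZVP//B3LYP-D3(BJ)/def2-SVP in the gas phase and the energies are given in electronic energy, unless something else is named; a barrier is counted from the reactant at its lowest located minimum. Taking one member from each pair, the barrier in electronic energy above the reactant at its lowest located minimum at ωB97M-V/def2-TZVP//B3LYP-D3(BJ)/def2-SVP in the gas phase for the 1,3-dioxolan-2-yl member, 17.4 kcal/mol, is higher than that for the 4-pyridyl member, 14.4 kcal/mol. The remaining two members make a second comparison across the pairs: the barrier in electronic energy above the reactant at its lowest located minimum at ωB97M-V/def2-TZVP//B3LYP-D3(BJ)/def2-SVP in the gas phase for the methoxymethyl member, 16.9 kcal/mol, and that for the 3-pyridyl member, 16.1 kcal/mol, are about the same. For the series as a whole, the calculation arrives at a range of 3.0 kcal/mol between the lowest and the highest value of the barrier in electronic energy above the reactant at its lowest located minimum at ωB97M-V/def2-TZVP//B3LYP-D3(BJ)/def2-SVP in the gas phase in the series. Beside it stands a range of 3.8 kcal/mol between the lowest and the highest value of the barrier in electronic energy above the reactant at its lowest located minimum at B3LYP-D3(BJ)/def2-SVP in the gas phase in the series.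

Does the reaction energy change along with the barrier? The boron shift of the first structure comes with a reaction energy for the 4-pyridyl member of 2.4 kcal/mol in electronic energy between the separate, relaxed molecules of the two sides at ωB97M-V/def2-TZVP//B3LYP-D3(BJ)/def2-SVP in the gas phase. For the acetal-like ring of the second structure, the two sides lie apart by a reaction energy for the 1,3-dioxolan-2-yl member of 3.7 kcal/mol in electronic energy between the separate, relaxed molecules of the two sides at ωB97M-V/def2-TZVP//B3LYP-D3(BJ)/def2-SVP in the gas phase. The open-chain group of the third structure has a reaction energy for the methoxymethyl member of 3.0 kcal/mol in electronic energy between the separate, relaxed molecules of the two sides at ωB97M-V/def2-TZVP//B3LYP-D3(BJ)/def2-SVP in the gas phase. The remaining pyridyl structure has a reaction energy for the 3-pyridyl member of 2.1 kcal/mol in electronic energy between the separate, relaxed molecules of the two sides at ωB97M-V/def2-TZVP//B3LYP-D3(BJ)/def2-SVP in the gas phase.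

Now the geometry: how long are the two bonds to boron at the transition state, where B6 is bonded to both ring carbons at once? In the optimised structures, B6-C2 at the transition state of the 4-pyridyl member, 1.80 Å, and B6-C5, 1.83 Å, are about the same, and B6-C2 at the transition state of the 1,3-dioxolan-2-yl member, 1.79 Å, and B6-C5, 1.81 Å, are about the same. The other pair of structures gives this: B6-C2 at the transition state of the methoxymethyl member, 1.81 Å, and B6-C5, 1.80 Å, are about the same, and B6-C2 at the transition state of the 3-pyridyl member, 1.80 Å, and B6-C5, 1.81 Å, are about the same.

How evenly do the two bonds change from member to member? By bond order is meant the Wiberg bond order in the IAO basis, at B3LYP-D3(BJ)/def2-SVP. The computed transition states carry a synchronicity of 0.93 at the transition state of the 4-pyridyl member, a synchronicity of 0.91 at the transition state of the 1,3-dioxolan-2-yl member and a synchronicity of 0.93 at the transition state of the methoxymethyl member. The same measure gives a synchronicity of 0.93 at the transition state of the 3-pyridyl member.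

How far have the two bonds come on their way from reactant to product? On average the two forming and breaking bonds stand at 53% of their change in bond order at the transition state of the 4-pyridyl member, and on average the two forming and breaking bonds stand at 53% of their change in bond order at the transition state of the 1,3-dioxolan-2-yl member. For the other two groups, on average the two forming and breaking bonds stand at 50% of their change in bond order at the transition state of the methoxymethyl member, and on average the two forming and breaking bonds stand at 51% of their change in bond order at the transition state of the 3-pyridyl member.

Where on the path, then, does the transition state stand? The transition state is central in all four members.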